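Bonds to make and break in `CO[B:9](OC)[CH2:4][C:3](C(F)F)=[O:8]>>CO[B:9](OC)[O:8][C:3](C(F)F)=[CH2:4]`: B9-O8 forms, B9-C4 breaks. The step drawn here, read from left to right, is a 1,3-shift of boron from carbon to oxygen in an alpha-boryl ketone.

Reactant first, `CO[B:9]([CH2:4][C:3](=[O:8])C(F)F)OC`, for my own later reference. It is a ketone, with C3 as the carbonyl carbon and O8 as the carbonyl oxygen. O8 has C3 as its one neighbour. C3 has three neighbours: O8, C4 and the carbon of a difluoromethyl group, which carries two fluorines and one hydrogen. C4 is a methylene carbon, with two hydrogens, and it sits between C3 and boron. B9 has three neighbours as well: C4 and the oxygens of two methoxy groups. Nothing in the drawing has a formal charge.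

So the reacting atoms make an open chain, B9, C4, C3, O8, with boron at one end and the carbonyl oxygen at the other. The new bond joins those two ends. Now the four changes, one by one. B9-O8 forms. B9-C4 breaks. C4-C3 rises to a double bond. C3-O8 drops to a single bond.

Bystanders, worth keeping straight: both methoxy groups stay on boron, the difluoromethyl group stays on C3, and both hydrogens stay on C4. No hydrogen moves anywhere, and the chain of three carbons is the same on both sides, so reactant and product are isomers.

New in the product, `[CH2:4]=[C:3]([O:8][B:9](OC)OC)C(F)F`: boron now bears three oxygens and no carbon, O8 links B9 to C3, and C4 is a methylene end.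

Geometries from B3LYP-D3(BJ)/def2-SVP; on them electronic energies in the gas phase, barriers from the reactant at its lowest located minimum. 32.1 kcal/mol at B3LYP-D3(BJ)/def2-SVP, 30.1 kcal/mol at ωB97M-V/def2-TZVP: this step's barrier moves by -2.0 kcal/mol between the two. Of its class 59 steps are computed alike: for them that move has a median of -1.8 kcal/mol, and eight of ten lie between -2.7 kcal/mol and -0.8 kcal/mol: this step lies inside that span. What to allow for on a next step of this class computed alike: 1.0 kcal/mol around the barrier at B3LYP-D3(BJ)/def2-SVP with the class's median added, as in eight of ten or more of these steps. For this step too the sum came within the allowance: 30.3 kcal/mol, 0.2 kcal/mol from its barrier at ωB97M-V/def2-TZVP; with nothing added the two barriers lie 2.0 kcal/mol apart; this step is one of the 59 steps counted.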